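At the reactant end of the path stand two separate molecules, the diazo compound `CC(=O)[CH:7]=[N+:4]=[N-:1]` and the alkyne `C[C:2]#[C:6]c1ccoc1`. In the diazo compound, C7 carries a hydrogen and a carbonyl group that ends in a methyl group, and it is joined by a double bond to N4, which bears the formal positive charge; N4 is joined in turn to N1, which bears the formal negative charge. In the alkyne, C2 carries a methyl group and C6 a furan ring, and the two carbons are joined by a triple bond. The reaction as drawn is `CC(=O)[CH:7]=[N+:4]=[N-:1].C[C:2]#[C:6]c1ccoc1>>CC(=O)[C@@H:7]1[N:4]=[N:1][C:6](c2ccoc2)=[C:2]1C`. As drawn, from left to right, this step is a 1,3-dipolar cycloaddition of a diazo compound to an alkyne.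

Reading the two sides against each other, two bonds form, C7-C2 and N1-C6, and these close a ring of five atoms, which runs C7, N4, N1, C6, C2 and back to C7. C7-N4 drops to a single bond. C2-C6 is drawn triple on the left and double on the right. The furan ring and the carbonyl group are drawn alike on both sides.

Two conventions apply to everything that comes next. The setting, unless another is named: electronic energy, B3LYP-D3(BJ)/def2-SVP, the gas phase, with a barrier measured from the complex of the two partners. The bond orders are of Wiberg's kind, in the IAO basis. Along the path the bonds change in one stage.

The atoms to look at are C7 and C2, and N1 and C6, the two pairs that the new bonds will join. 1% into the stretch of the path in which the bonds change, the electronic energy at B3LYP-D3(BJ)/def2-SVP in the gas phase stands at 16.1 kcal/mol above the complex of the two partners; C7-C2 is 2.64 Å long (bond order 0.06), N1-C6 is 2.56 Å long (0.06).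

Where on this stretch does the transition state lie? 33% of the stretch of the path in which the bonds change lies before the transition state. How high does it stand? The climb comes out as a 24.5 kcal/mol barrier at B3LYP-D3(BJ)/def2-SVP in the gas phase, in electronic energy, above the complex of the two partners. Beside it stands a 26.3 kcal/mol barrier at ωB97M-V/def2-TZVP//B3LYP-D3(BJ)/def2-SVP in the gas phase, in electronic energy, above the complex of the two partners. And how far have the bond changes come there? Judged by how far the bond changes have come at the transition state, 28% on average (under 40% early, over 60% late), the transition state is early; the per cent of the stretch says where it lies on the way, which is another measure. The transition state is s-trans: the oxygen of the non-reacting carbonyl group on C7 lies on the side of its bond to C7 away from the double bond C7-N4, and the reacting atoms form a ring of five atoms.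

Attention then returns to C7-C2 and N1-C6, the two bonds of the new ring. 97% into the stretch of the path in which the bonds change, the electronic energy at B3LYP-D3(BJ)/def2-SVP in the gas phase stands at 24.6 kcal/mol below the complex of the two partners; C7-C2 is 1.55 Å long (bond order 0.97), N1-C6 is 1.58 Å long (0.98). At 97% of that stretch the path is not yet at its end: the energy there lies 13.8 kcal/mol above the minimum at the product end of the path. The calculation gives a reaction energy of -38.4 kcal/mol at B3LYP-D3(BJ)/def2-SVP in the gas phase, in electronic energy, between the minima at the two ends of the path.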